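Which bonds have to be made and broken in `C[N+:1](=[CH2:8])[N-:4]C(=O)C(F)(F)F.COC(=O)OC[C:9]#[CH:7]>>COC(=O)OC[C:9]1=[CH:7][N:4](C(=O)C(F)(F)F)[N:1](C)[CH2:8]1`?

The step drawn here, read from left to right, is a 1,3-dipolar cycloaddition of an azomethine imine to an alkyne.

C8-C9 and N4-C7 are the two bonds to make. No bond breaks outright: C8-N1 drops to a single bond, and C9-C7 drops from a triple to a double bond.

What does the molecule holding C8 look like? Its reacting atoms form a chain of three, C8, N1 and N4. C8 is a methylene end, doubly bonded to N1. N1 has a formal positive charge and carries a methyl group. N4 has a formal negative charge and carries a trifluoroacetyl group, in which a carbonyl carbon is joined to a trifluoromethyl group.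

And the molecule holding C7? It is a terminal alkyne. C7 carries a hydrogen atom. C9 carries a methylene group, and the oxygen on that methylene belongs to a methyl carbonate group.

Which end meets which? The methylene end C8 bonds to C9, the alkyne carbon with the substituent. N4, the nitrogen with the trifluoroacetyl group, bonds to C7, the alkyne carbon with the hydrogen atom.

What comes out? The product carries no formal charge, and its five-membered ring consists of three carbons and two nitrogens.

Every structure stays as optimised in the gas phase; a solvent model changes the energy alone; the zero of every barrier is the separated molecules; all barriers rest on electronic energies from B3LYP-D3(BJ)/def2-SVP. For this step the calculation gives a barrier of 9.5 kcal/mol in a conductor-like polarizable continuum model of acetonitrile and of 9.1 kcal/mol in the SMD (solvation model based on density) continuum model of acetonitrile: the change of model shifts the barrier by -0.4 kcal/mol. Among the steps counted for the class, 207 in all, eight of ten shifts lie from -1.3 kcal/mol to -0.3 kcal/mol, around a median of -0.7 kcal/mol; this step is one of the counted; it lies within that span. As for a further step of this class, its barrier in the conductor-like model of acetonitrile less 0.7 kcal/mol stands for the one in the SMD model of acetonitrile; the margin on that is 0.6 kcal/mol (so far does the span reach from its median); such a margin leaves each model's own error aside; at 0.6 kcal/mol the margin is over half of the median's 0.7 kcal/mol: the rule says which way the barrier shifts rather than how far. For the step at hand, 9.5 kcal/mol less 0.7 kcal/mol gives 8.8 kcal/mol; the calculation in the SMD model of acetonitrile gives 9.1 kcal/mol, a distance of 0.3 kcal/mol, inside the margin; had nothing been taken off, 0.4 kcal/mol would lie between the two.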